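Notes to self, for later. In `[H]/[N:1]=[N:3]/C` the two nitrogens are joined by a double bond: N3 carries the methyl group and N1 carries a bare hydrogen. In `C=N[CH2:4][OH:8]`, C4 carries the hydroxyl group, with oxygen O8 and hydrogen H8. C4 also carries H4 and sits next to a nitrogen that is double-bonded to a methylene end.

The labelled step is `[H]/[N:1]=[N:3]/C.C=N[CH2:4][OH:8]>>C=N[CH:4]=[O:8].C[NH:3][NH2:1]`. Reading across it, two hydrogens move from the one molecule to the other: H4 goes from C4 to N3, and H8 goes from O8 to N1. The new bond N3-H4 forms, and the new bond N1-H8 forms. H4-C4 breaks, and H8-O8 breaks. C4-O8 rises to a double bond, and N3-N1 drops to a single bond. That leaves `C=N[CH:4]=[O:8]` and `C[NH:3][NH2:1]` as the products. At the saddle point the reacting atoms form a ring of six atoms: N1, N3, H4, C4, O8 and H8.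

The saddle point and the minima on both sides were optimised at B3LYP-D3(BJ)/def2-SVP. Every other level here is a single point on those structures. What barrier does the step have at the geometry's own level? What does going to M06-2X/def2-TZVP do to it, and what does going to ωB97M-V/def2-TZVP do? And how far does the reaction energy differ from level to level?

Unless something else is named, an energy here is an electronic energy at B3LYP-D3(BJ)/def2-SVP in the gas phase, and a barrier is counted from the separated molecules.

Shifts first. Taking the first single point, in electronic energy in the gas phase, the change from B3LYP-D3(BJ)/def2-SVP to M06-2X/def2-TZVP//B3LYP-D3(BJ)/def2-SVP raises the barrier, counted from the separated molecules, by 12.4 kcal/mol. For the second single point, in electronic energy in the gas phase, the change from B3LYP-D3(BJ)/def2-SVP to ωB97M-V/def2-TZVP//B3LYP-D3(BJ)/def2-SVP raises the barrier, counted from the separated molecules, by 13.1 kcal/mol.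

Now the barriers themselves, in that same order with the geometry's own level in front: the barrier in electronic energy above the separated molecules in the gas phase, always with the saddle point and the minima on both sides as optimised at B3LYP-D3(BJ)/def2-SVP, comes to 19.5 kcal/mol at B3LYP-D3(BJ)/def2-SVP, 31.9 kcal/mol at M06-2X/def2-TZVP and 32.6 kcal/mol at ωB97M-V/def2-TZVP.

Last, the two sides of the step, with the products set against the separate reactants. The calculation has a -9.1 kcal/mol reaction energy in electronic energy between the separate, relaxed molecules of the two sides at B3LYP-D3(BJ)/def2-SVP in the gas phase. The first single point brings a -6.6 kcal/mol reaction energy in electronic energy between the separate, relaxed molecules of the two sides at M06-2X/def2-TZVP//B3LYP-D3(BJ)/def2-SVP in the gas phase. From the second comes a -7.4 kcal/mol reaction energy in electronic energy between the separate, relaxed molecules of the two sides at ωB97M-V/def2-TZVP//B3LYP-D3(BJ)/def2-SVP in the gas phase.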